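`N#CC[N:4]=[N+:5]=[N-:1].C[C:3](C)=[CH2:6]`

A ring of five atoms carries every bond change of this reaction: N4, N5 and N1 of the azide and C6 and C3 of the alkene. The azide is azidoacetonitrile, `N#CC[N:4]=[N+:5]=[N-:1]`. Its chain of three nitrogens runs from N4, which bears the cyanomethyl group, through N5, with a formal positive charge, to the unsubstituted N1, with a formal negative charge. The cyano group is separated from N4 by one methylene carbon. The alkene is isobutene, `C[C:3](C)=[CH2:6]`: C6 is a methylene end with two hydrogens, and C3 carries two methyl groups and no hydrogen. The reaction as drawn is `N#CC[N:4]=[N+:5]=[N-:1].C[C:3](C)=[CH2:6]>>C[C:3]1(C)[N:1]=[N:5][N:4](CC#N)[CH2:6]1`. Two new bonds form in the same step, N4-C6 and N1-C3, so each end of the nitrogen chain is tied to one end of the alkene: the methylene carbon goes to the nitrogen with the substituent, the disubstituted carbon to the nitrogen without one. N4-N5 drops to a single bond, and C6-C3 drops to a single bond. No hydrogen moves and no atom leaves, so the product holds every atom of both reactants. That product, `C[C:3]1(C)[CH2:6][N:4](CC#N)[N:5]=[N:1]1`, is a neutral triazoline, a five-membered ring that runs C3, N1, N5, N4, C6 and back to C3. Its three nitrogens stand in a row, with a double bond drawn between N1 and N5 and no formal charges. The cyanomethyl group remains on N4, now a ring nitrogen bound to N5, C6 and the methylene carbon of that group, and the cyano group stands outside the ring, unchanged as drawn. The two methyl groups remain on C3, now a quaternary ring carbon bound to N1 and C6. C6 is the ring methylene between N4 and C3. 46 reactions that we have computed ourselves make up a card of this reaction's class: each, as drawn, a 1,3-dipolar cycloaddition of an azide to an alkene, each with a path that joins its two ends; all of them are computed here along the path that bonds the substituted carbon of the alkene to the terminal nitrogen of the azide, and pair an azide with a 1,1-disubstituted alkene. A barrier counts from the separated molecules; all energies are electronic, at ωB97M-V/def2-TZVP//B3LYP-D3(BJ)/def2-SVP in the gas phase. From 15.7 kcal/mol to 22.0 kcal/mol run the middle eight tenths of the card's barriers; the median of all is 19.2 kcal/mol. As an estimate for a member left out, the median of the others has a mean absolute error of 2.5 kcal/mol; for 33% of the members it lies within two kcal/mol. Made without this reaction, the estimate is 19.2 kcal/mol. Computed for this reaction itself, the barrier is 19.4 kcal/mol. This barrier lies inside the span in which eight of ten of the card's barriers lie. The estimate came out 0.2 kcal/mol too low, a miss smaller than the card's mean error of 2.5 kcal/mol. At the saddle point, N4-C6 measures 2.02 Å to 2.18 Å in eight of ten of the card's reactions, 2.12 Å by the card's estimate and 2.19 Å in the calculation; N1-C3 measures 2.14 Å to 2.28 Å in eight of ten of the card's reactions, 2.19 Å by the card's estimate and 2.18 Å in the calculation. The saddle point is early, judged by how far the bond changes have come.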